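`CC/[N:8]=[C:2](C)/[CH:6]=[C:5](/C)[O:4][C:3](C)=O>>CC[N:8](/[C:2](C)=[CH:6]\[C:5](C)=[O:4])[C:3](C)=O`

`C[C:3](=O)[O:4]/[C:5](C)=[CH:6]\[C:2](C)=[N:8]\c1ccncc1>>C[C:3](=O)[N:8](c1ccncc1)/[C:2](C)=[CH:6]\[C:5](C)=[O:4]`

Read from left to right, both reactions drawn here are of one class: each is a 1,5-shift of an acyl group from oxygen to nitrogen.

The two structures differ in one group, the substituent on N8: an ethyl group in the ethyl member, a 4-pyridyl group in the 4-pyridyl member. Everything else in the two reactants is drawn alike. Each reactant is an open chain in which N8 is double-bonded to C2, C2 is joined to C6, C6 is double-bonded to C5, and C5 carries O4. C2 and C5 each bear a methyl group, and C6 bears one hydrogen. O4 is the ester oxygen of an acetate whose carbonyl carbon is C3, so each reactant has an imine at one end of the chain and an enol ester at the other. In both reactions N8-C3 forms and O4-C3 breaks. The chain between them is redrawn in the same step: C2-C6 rises to a double bond, C5-O4 rises to a double bond, N8-C2 drops to a single bond and C6-C5 drops to a single bond. The varied group sits directly on N8, the atom that gains the acetyl group. It is attached through a methylene carbon in the ethyl member and through a ring carbon in the 4-pyridyl member. The 4-pyridyl group is a six-membered ring whose nitrogen stands para to the carbon of attachment. Each product is an amide at N8, which bears the varied group, the acetyl group and C2; C2 is double-bonded to C6, and C5 is a ketone carbon with O4 as its carbonyl oxygen.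

No lower barrier is named where the two lie within 1.0 kcal/mol; electronic energy and the level B3LYP-D3(BJ)/def2-SVP apply to every barrier here; the geometries come from the gas phase for both media; for either member a barrier is the height above the reactant at its lowest located minimum. The barriers in the gas phase are 5.4 kcal/mol for the ethyl member and 8.5 kcal/mol for the 4-pyridyl member; the ethyl member's is the lower by 3.1 kcal/mol. For the ethyl member the barrier in a conductor-like polarizable continuum model of acetonitrile is 3.5 kcal/mol, for the 4-pyridyl member it is 7.1 kcal/mol, a gap of 3.6 kcal/mol with the ethyl member as the lower. The change from the gas phase to the conductor-like model of acetonitrile moves the ethyl member's barrier by -1.9 kcal/mol and the 4-pyridyl member's by -1.4 kcal/mol; taken as the 4-pyridyl member's barrier less the ethyl member's, the gap is +3.1 kcal/mol in the gas phase and +3.6 kcal/mol in the conductor-like model of acetonitrile, a move of 0.5 kcal/mol. Taking the counted pairs of the class together, 151 pairs of 137 reactions, the sizes of the moves have these medians: 1.1 kcal/mol for a barrier, 0.7 kcal/mol for a gap; for eight of ten gaps the move is 1.5 kcal/mol or less; 92 of the pairs have a gap that is called in the gas phase: in the conductor-like model of acetonitrile the order is kept in 83 of these, turned round in none and too close to call in 9; this pair is among those counted. For a further pair of this class, the estimate of the gap in the conductor-like model of acetonitrile is the gap in the gas phase, to within 1.5 kcal/mol in eight cases of ten; a barrier by itself moves by 1.1 kcal/mol in the median, more than a gap (0.7 kcal/mol) but less than twice as far; the 1.5 kcal/mol comes from the spread of the gaps' moves and says nothing of the error of the continuum model. This pair's gap moves by 0.5 kcal/mol, within the allowance of 1.5 kcal/mol; and the order stands: the lower barrier is the ethyl member's in the gas phase and in the conductor-like model of acetonitrile.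

How often such an estimate holds was counted on some computed cases of the class; for further cases it may hold less often.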